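I read the groups on the reacting atoms off the drawing: `CC(=O)OCC[S:8]C.C[CH2:4][Br:2]>>CC(=O)OCC[S@@+:8](C)[CH2:4]C.[Br-:2]`. S8 carries a methyl group and a two-carbon chain, and that chain ends at the ester oxygen. C4 is a methylene carbon that sits between a methyl group and Br2. On the right, S8 bears three carbon groups and a positive charge, and the bromide stands alone. S8-C4 forms and C4-Br2 breaks.

As drawn, from left to right, this step is a bimolecular alkylation of a sulfide by an alkyl halide to a sulfonium salt.

What should the climb look like? The forecaster pictured sulfur attacking C4 from the side opposite the bromine. The methyl group on C4 should raise the barrier a little compared with a methyl carbon. The ester group should slightly dampen the sulfur at that distance. A soft sulfur should pair well with a soft electrophile. The forecaster concluded that the barrier should be typical of such alkylations.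

What about the end point? The forecaster reasoned that neutral molecules become two separate ions. A polar continuum should stabilise both ions and bring the energy close to thermoneutral. The forecaster thought bromide too large and diffuse to be solvated as strongly as a small anion, so it expected the step to stay endothermic.

Now I commit to numbers. Barriers are counted from the separated molecules; unless something else is named they are given in electronic energy, in a conductor-like polarizable continuum model of acetonitrile, at ωB97M-V/def2-TZVP//B3LYP-D3(BJ)/ma-def2-SVP (with p functions on hydrogen); the geometries were optimised in that medium too.

I begin with the bare saddle point. The calculation gives a barrier in electronic energy above the separated molecules at ωB97M-V/def2-TZVP//B3LYP-D3(BJ)/ma-def2-SVP (with p functions on hydrogen) in a conductor-like polarizable continuum model of acetonitrile that comes to 18.4 kcal/mol. The blind forecast of 24.0 kcal/mol for the barrier in electronic energy above the separated molecules at ωB97M-V/def2-TZVP//B3LYP-D3(BJ)/ma-def2-SVP (with p functions on hydrogen) in a conductor-like polarizable continuum model of acetonitrile was 5.6 kcal/mol too high.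

I take zero-point energy next. That brings me to a barrier in electronic energy with zero-point energy above the separated molecules at ωB97M-V/def2-TZVP//B3LYP-D3(BJ)/ma-def2-SVP (with p functions on hydrogen) in a conductor-like polarizable continuum model of acetonitrile that comes to 18.6 kcal/mol.

The enthalpy of activation is the heat needed to reach the saddle point from the starting molecules, with zero-point and thermal motion counted in. For that quantity I write down a barrier in enthalpy above the separated molecules at ωB97M-V/def2-TZVP//B3LYP-D3(BJ)/ma-def2-SVP (with p functions on hydrogen) in a conductor-like polarizable continuum model of acetonitrile that comes to 18.8 kcal/mol.

Free energy is my next stop. Here I arrive at a barrier in free energy (harmonic, 1 atm) above the separated molecules at ωB97M-V/def2-TZVP//B3LYP-D3(BJ)/ma-def2-SVP (with p functions on hydrogen) in a conductor-like polarizable continuum model of acetonitrile that comes to 30.4 kcal/mol. Going from electronic energy to free energy (harmonic, 1 atm) at B3LYP-D3(BJ)/ma-def2-SVP (with p functions on hydrogen) in a conductor-like polarizable continuum model of acetonitrile raises the barrier, counted from the separated molecules, by 12.0 kcal/mol.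

The low modes come up now. Their treatment after Grimme yields a barrier in free energy (low modes after Grimme, 1 atm) above the separated molecules at ωB97M-V/def2-TZVP//B3LYP-D3(BJ)/ma-def2-SVP (with p functions on hydrogen) in a conductor-like polarizable continuum model of acetonitrile that comes to 31.2 kcal/mol.

The standard state is my last choice. With harmonic modes I note a barrier in free energy (harmonic, 1 M) above the separated molecules at ωB97M-V/def2-TZVP//B3LYP-D3(BJ)/ma-def2-SVP (with p functions on hydrogen) in a conductor-like polarizable continuum model of acetonitrile that comes to 28.5 kcal/mol. With the Grimme treatment I settle on a barrier in free energy (low modes after Grimme, 1 M) above the separated molecules at ωB97M-V/def2-TZVP//B3LYP-D3(BJ)/ma-def2-SVP (with p functions on hydrogen) in a conductor-like polarizable continuum model of acetonitrile that comes to 29.3 kcal/mol. Going from electronic energy to free energy (low modes after Grimme, 1 M) at B3LYP-D3(BJ)/ma-def2-SVP (with p functions on hydrogen) in a conductor-like polarizable continuum model of acetonitrile raises the barrier, counted from the separated molecules, by 10.9 kcal/mol.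

That leaves where the step leads. The geometry level gives a reaction energy of -9.5 kcal/mol in electronic energy between the minima at the two ends of the path at B3LYP-D3(BJ)/ma-def2-SVP (with p functions on hydrogen) in a conductor-like polarizable continuum model of acetonitrile. The path ends with a reaction energy of -9.5 kcal/mol in electronic energy between the minima at the two ends of the path at ωB97M-V/def2-TZVP//B3LYP-D3(BJ)/ma-def2-SVP (with p functions on hydrogen) in a conductor-like polarizable continuum model of acetonitrile. The separated species have a reaction energy of -5.4 kcal/mol in electronic energy between the separate, relaxed molecules of the two sides at ωB97M-V/def2-TZVP//B3LYP-D3(BJ)/ma-def2-SVP (with p functions on hydrogen) in a conductor-like polarizable continuum model of acetonitrile. The blind forecast of 6.0 kcal/mol for the reaction energy in electronic energy between the separate, relaxed molecules of the two sides at ωB97M-V/def2-TZVP//B3LYP-D3(BJ)/ma-def2-SVP (with p functions on hydrogen) in a conductor-like polarizable continuum model of acetonitrile was 11.4 kcal/mol too high.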